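The forecaster thought first of the selenium atom and the peroxy group on its partner. The reaction as drawn is `c1cc([Se:3]c2ccncc2)ccn1.C[C:9](=[O:2])[O:1][OH:5]>>c1cc([Se:3](c2ccncc2)=[O:5])ccn1.C[C:9]([OH:2])=[O:1]`. As drawn, from left to right, this step is an oxidation of a selenide to the selenoxide by a peracid. Partner A is `c1cc([Se:3]c2ccncc2)ccn1`, which bears Se3, and partner B is `C[C:9](=[O:2])[O:1][OH:5]`, which bears O1, O2, O5, H5 and C9.

The drawing can be read atom by atom. Se3 is joined to two six-membered rings, and each ring holds one nitrogen atom opposite the carbon that bears Se3. In the other molecule, C9 carries a methyl group, the doubly bonded O2 and the singly bonded O1. O1 is joined to O5, and O5 bears H5. Across the arrow, Se3-O5 forms and H5-O2 forms, while O5-H5 breaks and O5-O1 breaks. Two bonds therefore form and two break. The drawing also gives O1 a double bond to C9, and C9-O2 drops to a single bond.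

The forecaster reasoned that a large and polarizable selenium atom should be a good nucleophile. It reasoned that the two pyridyl rings should withdraw electron density through their nitrogen atoms and push the barrier up. The forecaster argued that the whole change should release a great deal of energy because a weak oxygen-oxygen bond and the peracid's oxygen-hydrogen bond would be traded for a strong selenium-oxygen bond and a strong oxygen-hydrogen bond. That release should place the transition state early, with O5-O1 stretched from its resting length. The forecaster pictured H5 still bound to O5 at that point, with its transfer to O2 trailing the motion of the heavy atoms. The O5-H5 distance should therefore stay close to that of an ordinary hydroxyl group. The forecaster concluded with one figure for the barrier and one each for these two distances.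

The calculation can now speak, beginning with the geometry. The optimised path takes the peroxide link from an O5-O1 distance of 1.43 Å at the reactant end of the path to an O5-O1 distance of 1.81 Å at the transition state. The forecast of 1.85 Å for O5-O1 was 0.04 Å too long, which counts as a hit. The hydroxyl group on the same oxygen shows an O5-H5 distance of 0.99 Å at the reactant end of the path and an O5-H5 distance of 1.00 Å at the transition state. The forecast of 1.02 Å for O5-H5 was 0.02 Å too long, which counts as a hit. On the selenium side, the saddle point has an Se3-O5 distance of 2.25 Å, set beside an Se3-O5 distance of 1.66 Å at the product end of the path. The receiving oxygen meets its hydrogen at an H5-O2 distance of 1.68 Å at the transition state, set beside an H5-O2 distance of 1.01 Å at the product end of the path.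

Distances alone leave the electronic structure open, and bond orders come in here. By bond order is meant the Wiberg bond order in the IAO basis, by charge the IAO charge, at B3LYP-D3(BJ)/def2-SVP. How far has each bond come at the saddle point? The bond order of O5-H5 at the transition state, 0.73, is larger than that of O5-O1, 0.52, and the bond order of Se3-O5 at the transition state, 0.43, is larger than that of H5-O2, 0.13. Measured against the whole path, O5-O1 has covered 46% of the way to its product bond order at the transition state, and Se3-O5 has covered 37% of the way to its product bond order. For the two bonds to hydrogen, O5-H5 has covered 6% of the way to its product bond order, and H5-O2 has covered 8% of the way to its product bond order. On average the four forming and breaking bonds stand at 25% of their change in bond order. The blind forecast that the transition state would be early holds: this is an early transition state.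

The timing of the changes can be stated as well. Along the path O5-O1 changes before O5-H5, and along the path H5-O2 and O5-H5 change together. Along the path the bonds change in one stage. At the acyl end of the peracid, the saddle point has a bond order of 1.31 for O1-C9 at the transition state and a bond order of 1.58 for C9-O2.

Charge is the next matter. Partner A has given up 0.41 e of charge at the transition state, and partner B has taken up 0.41 e of charge at the transition state. On the selenium atom the calculation has a charge of 0.23 e on Se3 at the reactant end of the path and a charge of 0.52 e on Se3 at the transition state. The departing oxygen O1 has a charge of -0.16 e on O1 at the reactant end of the path and a charge of -0.33 e on O1 at the transition state. Among the frontier orbitals of the two partners, the gap from the HOMO of partner A to the LUMO of partner B at B3LYP-D3(BJ)/def2-SVP, 6.0 eV, is smaller than the gap from the HOMO of partner B to the LUMO of partner A at B3LYP-D3(BJ)/def2-SVP, 6.3 eV.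

That leaves the energies. Barriers are counted from the complex of the two partners; unless something else is named they are given in electronic energy, in the gas phase, at ωB97M-V/def2-TZVP//B3LYP-D3(BJ)/def2-SVP. Between the two ends of the path the calculation places a -32.4 kcal/mol reaction energy in electronic energy between the minima at the two ends of the path at ωB97M-V/def2-TZVP//B3LYP-D3(BJ)/def2-SVP in the gas phase. At the saddle point, the electronic distortion energy of partner A at B3LYP-D3(BJ)/def2-SVP in the gas phase, 1.3 kcal/mol, is smaller than that of partner B, 24.6 kcal/mol. Set against this distortion stands an electronic interaction energy of -21.0 kcal/mol between the two distorted partners at the transition state at B3LYP-D3(BJ)/def2-SVP in the gas phase. The height of the saddle point remains the final question. With the saddle point and the minima on both sides kept as optimised at B3LYP-D3(BJ)/def2-SVP, the barrier in electronic energy above the complex of the two partners in the gas phase comes to 16.3 kcal/mol at B3LYP-D3(BJ)/def2-SVP, 12.5 kcal/mol at B3LYP/6-31G(d), 27.4 kcal/mol at M06-2X/def2-TZVP, 26.0 kcal/mol at ωB97X-D/def2-SVP and 24.7 kcal/mol at ωB97M-V/def2-TZVP. The blind forecast of 14.0 kcal/mol for the barrier in electronic energy above the complex of the two partners at ωB97M-V/def2-TZVP//B3LYP-D3(BJ)/def2-SVP in the gas phase was 10.7 kcal/mol too low.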